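`N#C[C:1]([CH:4]=[CH2:2])=[CH2:6].C[C:9](c1ccccc1)=[S:3]`

What changes in this ring closure when the group on C9 goes from cyclopropyl to phenyl?

Let me sharpen that: does the swap show at the bond that C9 makes itself, or at the bond that S3 makes? Begin with the drawing, for the phenyl member: `N#C[C:1]([CH:4]=[CH2:2])=[CH2:6].C[C:9](c1ccccc1)=[S:3]>>C[C@@:9]1(c2ccccc2)[CH2:2][CH:4]=[C:1](C#N)[CH2:6][S:3]1`. The diene `[CH2:2]=[CH:4][C:1](=[CH2:6])C#N` carries a cyano group on C1, and its two ends are C2 and C6. The other molecule, `C[C:9](=[S:3])c1ccccc1`, has a carbon-sulfur double bond, C9-S3, with a methyl group and the phenyl group on C9. The cyclopropyl member uses `C[C:9](=[S:3])C1CC1` in its place and is the same in every other respect. Two bonds form, C2-C9 and C6-S3, and they close a ring of six atoms with sulfur in it. C9-S3, C2-C4 and C1-C6 each drop to a single bond, and C4-C1 rises to a double bond. So the changed group sits directly on an atom that takes on a new bond.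

Several things are open. How high is the barrier in each member? How long is each new bond at the transition state? What charge sits on the four atoms that make those bonds?

One convention comes in here. The setting, unless another is named: electronic energy, ωB97M-V/def2-TZVP//B3LYP-D3(BJ)/def2-SVP, the gas phase, with a barrier measured from the separated molecules. Now take the barrier: from the cyclopropyl member to the phenyl member the barrier in electronic energy above the separated molecules at ωB97M-V/def2-TZVP//B3LYP-D3(BJ)/def2-SVP in the gas phase goes down by 1.6 kcal/mol, from 14.8 kcal/mol to 13.2 kcal/mol.

A second convention serves for the structures: the bond orders are of Wiberg's kind, in the IAO basis and the charges are IAO charges, at B3LYP-D3(BJ)/def2-SVP. The group stands on C9. The bond to ask about next is C2-C9. Here C2-C9 at the transition state of the cyclopropyl member, 2.39 Å, is shorter than that bond at the transition state of the phenyl member, 2.76 Å. Then comes the bond at the other end of the old double bond, at S3: C6-S3 at the transition state of the phenyl member, 2.11 Å, is shorter than that bond at the transition state of the cyclopropyl member, 2.38 Å. What of the balance between the two? At the transition state of the phenyl member, C6-S3 is further along than C2-C9. Each transition state also has its place on the path: the transition state of the cyclopropyl member is early, and the transition state of the phenyl member is central.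

Now the charges, beginning with the carbon that bears the changed group: the charge on C9 at the transition state of the cyclopropyl member, -0.04 e, is more positive than that at the transition state of the phenyl member, -0.10 e. Its neighbour across the old double bond comes next: the charge on S3 at the transition state of the cyclopropyl member, -0.05 e, is more negative than that at the transition state of the phenyl member, 0.12 e. On the diene side, the charge on C6 at the transition state of the phenyl member, -0.25 e, is more negative than that at the transition state of the cyclopropyl member, -0.22 e, and the charge on C2 at the transition state of the cyclopropyl member, -0.27 e, and that at the transition state of the phenyl member, -0.29 e, are about the same.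

Where does the step end? The reaction energy in electronic energy between the separate, relaxed molecules of the two sides at ωB97M-V/def2-TZVP//B3LYP-D3(BJ)/def2-SVP in the gas phase for the cyclopropyl member, -37.2 kcal/mol, is higher than that for the phenyl member, -40.1 kcal/mol.

Does the C2-C9 distance at the transition state go along with the barrier here?

In this pair the lower barrier in electronic energy above the separated molecules at ωB97M-V/def2-TZVP//B3LYP-D3(BJ)/def2-SVP in the gas phase goes with the longer C2-C9 distance at the transition state.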